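Notes to self on a formyl hydrogen transfer to ethylene. On seeing `C=C` next to `CNC=O`, the forecaster thought of a direct addition with nothing to help the hydrogen move. The forecaster pictured a tight ring of four atoms in which the hydrogen would be shared between two carbons. The forecaster reasoned that such a shared hydrogen would be costly, and it reasoned that the orbital arrangement would suit the shift poorly.

What the drawings themselves say, labels included: `[CH2:5]=[CH2:2].CN[CH:8]=O>>CN[C:8](=O)[CH2:2][CH3:5]`. C2-C8 forms. C5-H8 forms. C8-H8 breaks. C2-C5 drops to a single bond. The product is one molecule, `[CH3:5][CH2:2][C:8](=O)NC`, and the four reacting atoms C8, H8, C5 and C2 make up a ring of four at the saddle point.

More of the forecaster's argument, kept short. The forecaster reasoned that the nitrogen of the amide would feed electron density into the carbonyl group, and it reasoned that this would push the barrier up against a plain aldehyde. The forecaster thought that the stability of the product would do little for a barrier of this type. The forecaster argued that ethylene would offer no substituent to polarise the ring, so it expected bond making and bond breaking to stand at about the same stage. The forecaster concluded that the transition state should be central. For the geometry, the forecaster expected the new carbon-carbon contact to be well stretched beyond a finished single bond. The forecaster expected the new bond from carbon to hydrogen to be stretched as well.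

Now the calculation.

The RGD1 data set reports no path followed from this saddle point at a DFT level; it assigned the saddle point to this reaction with a trained classifier. The saddle point and the energies are the set's: electronic energies at B3LYP-D3/TZVP in the gas phase, each side as the set optimised it, each molecule on its own. Ours, at B3LYP-D3(BJ)/def2-SVP on the set's geometries, are the bond orders (Wiberg, IAO basis) and the IAO charges.

Geometry of the four-atom ring: the calculation gives C5-H8 at 1.58 Å and C2-C8 at 1.81 Å and C8-H8 at 1.24 Å at the transition state. The bond orders go with these lengths, and the calculation gives a C2-C8 bond order of 0.58 and a C5-H8 bond order of 0.25. For the bond to the formyl hydrogen the calculation gives a C8-H8 bond order of 0.59, and for the former double bond a C2-C5 bond order of 1.24. On how far each has come: C2-C8 has made 60% of its change in bond order, and C5-H8 has made 26% of its change in bond order. For the breaking bond, C8-H8 has made 34% of its change in bond order. Over the whole set, on average the three forming and breaking bonds stand at 40% of their change in bond order. As a single measure of evenness the calculation gives a synchronicity of 0.75 at the transition state. On the two forming bonds: at the transition state, C5-H8 is less advanced than C2-C8.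

Charges, worth a glance for my own picture of the ring: the calculation puts C8 with a charge of 0.34 e at the transition state next to C2 with a charge of -0.33 e. The other two ring atoms come out as C5 with a charge of -0.13 e and H8 with a charge of 0.09 e.

Energies next. The calculation gives a barrier above the separate reactants that comes to 75.1 kcal/mol. Between the two sides it gives a -28.8 kcal/mol reaction energy. For the way back it gives a reverse barrier above the product that comes to 103.9 kcal/mol.

Item by item, then. On the height of the barrier: the blind forecast of 65.0 kcal/mol for the barrier lies 10.1 kcal/mol under the calculated value. On the carbon-carbon distance: the blind forecast of 2.10 Å for C2-C8 at the transition state is 0.29 Å longer than the calculated value. On the distance from carbon to hydrogen: the forecast of 1.50 Å for C5-H8 is 0.08 Å shorter than the calculated value and counts as a hit. On the position of the transition state: the blind forecast that the transition state would be central holds: this is a central transition state.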